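`C=C/[CH:8]=[CH:9]\[CH:2]=[CH:7]/[CH2:4]c1ccc(F)cc1>>C=C[CH2:8]/[CH:9]=[CH:2]\[CH:7]=[CH:4]\c1ccc(F)cc1`

`C=C/[CH:8]=[CH:9]\[CH:2]=[CH:7]/[CH2:4]C(F)F>>C=C[CH2:8]/[CH:9]=[CH:2]\[CH:7]=[CH:4]\C(F)F`

Read from left to right, both reactions drawn here are of one class: each is a [1,5]-sigmatropic hydrogen shift.

What stays the same in both: the carbon chain and the atoms that react. The 4-fluorophenyl member and the difluoromethyl member each start as an open-chain conjugated triene. A vinyl group sits on C8, C8-C9 and C2-C7 are drawn double, and C7 is bound to the saturated carbon C4, which carries H4, a second hydrogen and the varied group. In both reactions, H4-C4 breaks and H4-C8 forms. C4-C7 rises to a double bond, and so does C2-C9. C7-C2 drops to a single bond, and so does C9-C8. The one change is the group on C4. In the 4-fluorophenyl member it is a benzene ring bound to C4 through one ring carbon, with fluorine on the opposite ring carbon. In the difluoromethyl member it is a single carbon bound to C4 and bearing two fluorines and one hydrogen. Either way, the group sits directly on C4, an atom at which a bond breaks. Each product is a conjugated diene with C9-C2 and C7-C4 drawn double, and the varied group stays on C4. C8 is now a saturated carbon with the former H4, a second hydrogen and the vinyl group.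

One set of geometries, from B3LYP-D3(BJ)/def2-SVP, serves both levels; the numbers compared are electronic energies in the gas phase; the zero of both barriers is the reactant at its lowest located minimum; a gap is called only where it is larger than 1.0 kcal/mol.

The 4-fluorophenyl member's barrier stands at 35.9 kcal/mol and the difluoromethyl member's at 40.3 kcal/mol at B3LYP-D3(BJ)/def2-SVP; between the two lies a gap of 4.4 kcal/mol, the 4-fluorophenyl member being the lower.

At ωB97M-V/def2-TZVP, the 4-fluorophenyl member has a barrier of 39.0 kcal/mol and the difluoromethyl member one of 42.7 kcal/mol: the 4-fluorophenyl member has the lower barrier, by 3.7 kcal/mol.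

Set against B3LYP-D3(BJ)/def2-SVP, ωB97M-V/def2-TZVP moves the 4-fluorophenyl member's barrier by +3.1 kcal/mol and the difluoromethyl member's by +2.4 kcal/mol; taken as the difluoromethyl member's barrier less the 4-fluorophenyl member's, the gap is +4.4 kcal/mol at B3LYP-D3(BJ)/def2-SVP and +3.7 kcal/mol at ωB97M-V/def2-TZVP, a move of 0.7 kcal/mol.

Taking the counted pairs of the class together, 146 pairs of 105 reactions, barriers move by 2.5 kcal/mol in the median, gaps by 0.6 kcal/mol, each taken without its sign; in eight of ten pairs the gap moves by 0.9 kcal/mol at most; of the 58 pairs whose gap is called at B3LYP-D3(BJ)/def2-SVP, the order at ωB97M-V/def2-TZVP is the same in 43, the reverse in none and too close to call in 15; this pair is among those counted.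

For a further pair of this class, the gap at B3LYP-D3(BJ)/def2-SVP stands for the gap at ωB97M-V/def2-TZVP, give or take 0.9 kcal/mol in eight cases of ten; a barrier by itself moves by 2.5 kcal/mol in the median, at least twice as far as a gap (0.6 kcal/mol); these numbers are on the change of level alone, not on how true either level is.

This pair's gap moves by 0.7 kcal/mol, within the allowance of 0.9 kcal/mol; the pair's order holds: the 4-fluorophenyl member has the lower barrier at B3LYP-D3(BJ)/def2-SVP and at ωB97M-V/def2-TZVP.

How often such an estimate holds was counted on some computed cases of the class; for further cases it may hold less often.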